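`N#CC[C:2]#[N+:1][S-:9].CC[CH:8]=[C:6](C)C>>CC[C@H:8]1[S:9][N:1]=[C:2](CC#N)[C:6]1(C)C`

`N#CC[C:2]#[N+:1][S-:9].C[C:6](C)=[CH:8]C=O>>C[C:6]1(C)[C:2](CC#N)=[N:1][S:9][C@H:8]1C=O`

The two reactions shown share their class: either one, taken from left to right as drawn, is a 1,3-dipolar cycloaddition of a nitrile sulfide to an alkene.

One group is changed between the two structures: the ethyl member carries an ethyl group on C8, and the formyl member carries a formyl group there. Each left-hand side holds two molecules. One, common to both members, is the nitrile sulfide, with the chain C2, N1, S9, a formal positive charge on N1, a formal negative charge on S9 and a cyanomethyl group on C2. The other is an alkene whose double bond C6-C8 has two methyl groups on C6 and, on C8, one hydrogen and the varied group. Each right-hand side holds one molecule with a five-membered ring. That ring runs through S9, N1, C2, C6 and C8. It has two bonds that the left-hand side lacks: C2-C6 and S9-C8. C6-C8 drops to a single bond. C2-N1, a triple bond on the left, is a double bond on the right, and the formal charges on N1 and S9 are gone. The varied group sits directly on C8, an atom whose bonds change: on the left-hand side a doubly bonded alkene carbon, on the right-hand side the ring carbon bonded to S9.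

The same structures, those optimised in the gas phase, are used in both media; only the medium changes; the reaction energies stay electronic and at B3LYP-D3(BJ)/def2-SVP; reaction energies are ranked with their signs, the more negative being the lower, and not ranked at 1.0 kcal/mol or less apart; a reaction energy is, for both members, the difference between the separate, relaxed molecules of the two sides, left-hand side subtracted from right-hand side.

In the gas phase the reaction energy of the ethyl member is -50.3 kcal/mol and that of the formyl member -44.2 kcal/mol; the two differ by 6.1 kcal/mol, with the ethyl member the lower.

The ethyl member's reaction energy in a conductor-like polarizable continuum model of acetonitrile amounts to -47.4 kcal/mol, the formyl member's to -39.8 kcal/mol; the two differ by 7.6 kcal/mol, with the ethyl member the lower.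

The difference, the formyl member's reaction energy less the ethyl member's, is what a formal exchange would cost or give: the formyl member's reaction forwards together with the ethyl member's backwards.

The shifts from the gas phase to the conductor-like model of acetonitrile are +2.9 kcal/mol (the ethyl member) and +4.4 kcal/mol (the formyl member); with its sign, the difference is +6.1 kcal/mol before and +7.6 kcal/mol after the change, 1.5 kcal/mol apart.

The count for this class covers 1,131 pairs built from 621 reactions: the median sizes are 2.7 kcal/mol for the shift of a reaction energy and 0.8 kcal/mol for the change of a difference; in eight pairs out of ten the change stays at 1.6 kcal/mol or less; 879 pairs can be ranked in the gas phase, and in the conductor-like model of acetonitrile the ranking is unchanged in 811, reversed in 2 and lost, as too close, in 66; this pair is part of that count.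

If a further pair from the class is to be judged, the difference in the conductor-like model of acetonitrile can be put equal to the one in the gas phase, a rule that is off by 1.6 kcal/mol or less eight times out of ten; the ranking is kept in 811 of 879 ranked pairs; for a single reaction energy the median shift is 2.7 kcal/mol, two times the difference's 0.8 kcal/mol or more; whether the continuum model is right in itself, these counts do not say.

This pair: a change of 1.5 kcal/mol in the difference, within the 1.6 kcal/mol that covers eight pairs in ten; the ranking is the same both times: the ethyl member lies lower in the gas phase and in the conductor-like model of acetonitrile.

How often such an estimate holds was counted on some computed cases of the class; for further cases it may hold less often.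

The gas-phase reaction energies are better taken from ωB97M-V/def2-TZVP, which on the same geometries gives -58.9 kcal/mol for the ethyl member and -54.2 kcal/mol for the formyl member.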